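How close can someone come to this barrier and these bond lengths with nothing but the drawing to go on?

Let us start with what the forecaster had in front of it. It could see the structures, the bonds that change, the level, the medium and what was asked, but it could see no number of the calculation. No energy, no distance and no bond order were within its reach. Here is the reaction as it saw it: `C[C@@H]1C[C@H:3]2[CH:4]=[N:6][C@@H:5]1[N:8]=[N:9]2>>C[C@@H]1C[CH:3]=[CH:4][N:6]=[CH:5]1.[N:9]#[N:8]`. The step drawn here, read from left to right, is a retro-Diels-Alder loss of dinitrogen from the bicyclic adduct of an azine and an alkene.

Let us go through the drawing slowly, since everything that comes later hangs on it. The reactant holds a six-membered ring with one nitrogen in it and a methyl group on one ring carbon, and a bridge of two nitrogen atoms spans that ring. Tracing the labels, the ring runs from C3 through C4 and N6 to C5, and it closes through the methyl-bearing carbon and a methylene carbon. The bridge joins C3 to C5, with N9 on C3, N8 on C5 and a double bond between the two nitrogens. Two bonds break, C3-N9 and N8-C5, and N9 and N8 leave as dinitrogen. In the product ring C3-C4 rises to a double bond, C5-N6 rises to a double bond, and N6-C4 drops to a single bond. No new single bond links two atoms that were apart.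

Now the reasoning from those structures. The forecaster reasoned that the two breaking bonds would differ. It reasoned that density left on C3 would spread over the neighbouring C4-N6 double bond in an allylic fashion. It mistakenly thought that density left on C5 would have only the lone pair on N6 for support, when in fact density on C5, like that on C3, would be conjugated with the C4-N6 double bond. It expected C3-N9 to stretch considerably more than N8-C5 at the transition state. The forecaster thought that a nitrogen-nitrogen bond already partway to triple character would lower the cost of the step. It argued that two single bonds breaking with no new bond in compensation would raise that cost. The forecaster concluded that the free-energy barrier should land where these two pulls balance. The forecaster reasoned that both bonds would have to stretch substantially before the nitrogen molecule could depart, and it expected a central transition state.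

That is all the reasoning the drawing allowed. From here we take the calculation item by item: the height of the climb, then the two distances, then the look of the transition state.

Start with the height. Barriers are counted from the minimum at the reactant end of the path; unless something else is named they are given in free energy (harmonic, 1 atm), in the gas phase, at ωB97X-D/def2-TZVP//B3LYP-D3(BJ)/def2-SVP. The path has a single stage. Over that path the calculation gives a barrier of 9.3 kcal/mol in free energy (harmonic, 1 atm) above the minimum at the reactant end of the path at ωB97X-D/def2-TZVP//B3LYP-D3(BJ)/def2-SVP in the gas phase. The blind forecast of 28.0 kcal/mol for the barrier in free energy (harmonic, 1 atm) above the minimum at the reactant end of the path at ωB97X-D/def2-TZVP//B3LYP-D3(BJ)/def2-SVP in the gas phase lies 18.7 kcal/mol over the calculated value. Across the whole path stands a reaction energy in free energy (harmonic, 1 atm) between the minima at the two ends of the path at ωB97X-D/def2-TZVP//B3LYP-D3(BJ)/def2-SVP in the gas phase that comes to -43.7 kcal/mol.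

Now the two distances, beginning where they start. The path opens with C3-N9 at 1.51 Å at the reactant end of the path and N8-C5 at 1.51 Å. Next comes C3-N9 at 1.87 Å at the transition state. The forecast of 2.20 Å for C3-N9 is 0.33 Å longer than the calculated value. The optimised structure also has N8-C5 at 1.79 Å. The forecast of 1.95 Å for N8-C5 is 0.16 Å longer than the calculated value. N8-C5 at the transition state, 1.79 Å, is shorter than C3-N9, 1.87 Å.

That leaves the look of the transition state, and for it we need one more kind of quantity. The charges are IAO charges and the bond orders are of Wiberg's kind, in the IAO basis, at B3LYP-D3(BJ)/def2-SVP. Around the ring the calculation finds C3-C4 with a bond order of 1.26 at the transition state, C5-N6 with a bond order of 1.27 and N6-C4 with a bond order of 1.57. Inside the departing bridge stands N9-N8 with a bond order of 2.34. The two breaking bonds carry C3-N9 with a bond order of 0.55 and N8-C5 with a bond order of 0.60. C3-N9 has covered 41% of the way to its product bond order, and N8-C5 has covered 36% of the way to its product bond order. The two breaking bonds have made 39% of their change in bond order on average. At the transition state, C3-N9 and N8-C5 are about equally far along, with a synchronicity of 0.94 at the transition state. The blind forecast that the transition state would be central does not hold: the transition state is early.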